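The question is which bonds change in the step `C[n:6]1[n:3][n:5][c:4](CCc2ccccc2)[n:2]1>>C[N-:6][N+:2]#[C:4]CCc1ccccc1.[N:3]#[N:5]` and how high its barrier is.

A methyl group sits on N6, and a two-carbon chain ending in a phenyl ring sits on C4. The ring that bears them holds five atoms, four nitrogens and one carbon. Read round from the methylated nitrogen, the ring runs N6, N3, N5, C4, N2 and closes back onto N6. N6 therefore has N3 and N2 as ring neighbours, C4 has N5 and N2, and N2, N3 and N5 carry no substituent.

The products say which links have to go. One product is `[N:3]#[N:5]`, dinitrogen, and its two atoms are N3 and N5, neighbours in the ring. For that pair to leave, N5 must part from C4 and N3 must part from N6. So two bonds break: C4-N5 breaks and N6-N3 breaks. N3-N5 is drawn as a triple bond in that product.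

The other product is `C[N-:6][N+:2]#[C:4]CCc1ccccc1`, an open chain of the three ring atoms left over, N6, N2 and C4. N2 remains joined to both of its ring neighbours, and C4-N2 is drawn there as a triple bond. N6 bears a formal negative charge and still carries the methyl group; N2 bears a formal positive charge; C4 still carries the chain with the phenyl ring. No bond to the methyl group or to the chain breaks, and no hydrogen moves. One molecule goes in, two come out, and nothing else joins the step. What remains is the height of the barrier to this ring cleavage.

No structure was relaxed in a solvent: each number there rests on single points at the gas-phase geometries and is set against the gas phase; energies are electronic, at B3LYP-D3(BJ)/def2-SVP, the barrier counted from the minimum at the reactant end of the path; 0.5 kcal/mol or less counts as about the same. The calculation gives this cleavage a barrier of 43.3 kcal/mol in the gas phase. With the conductor-like model, acetonitrile raises the barrier by 3.2 kcal/mol; toluene raises it by 1.8 kcal/mol. With SMD, acetonitrile raises the barrier by 3.8 kcal/mol; toluene raises it by 2.3 kcal/mol. For acetonitrile SMD leaves the barrier 0.6 kcal/mol above the conductor-like model's, the larger of the two gaps between the models. The charges are IAO charges. As drawn, the labelled atoms are the ring atoms of the reactant, N2, N3, N5, C4 and N6; at them C4-N5 and N6-N3 break, and C4-N2 and N3-N5 are drawn as triple bonds in the products. Signs aside, the labelled atoms bear 0.51 e less charge at the transition state than at the reactant end of the path. In every 100 steps computed alike whose labelled atoms bear over 0.10 e less charge, signs aside, at the transition state, acetonitrile in the conductor-like model lowers the barrier in 31, raises it in 33 and leaves it about the same in 36: this step belongs to the 33 with the higher barrier; in SMD acetonitrile raises this step's barrier.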